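`C1c2ccccc2[O:8][C@@H:1]1[C:2](=[O:9])[NH:6][c:4]1[c:7](cccc1)[O:5]C`

Next to the moving part, C2 carries the carbonyl oxygen O9 and the ring carbon C1, while N6 carries H6 and the aryl carbon C4. C1 belongs to a five-membered ring that holds the ring oxygen O8 and is fused to a benzene ring. C4 belongs to a second benzene ring, whose neighbouring carbon C7 bears a methoxy group through O5. Those four groups surround the bond C2-N6, and the full drawing is `C1c2ccccc2[O:8][C@@H:1]1[C:2](=[O:9])[NH:6][c:4]1[c:7](cccc1)[O:5]C`. The step is a rotation about the bond from carbon to nitrogen in an N-aryl amide. H6 and C4 trade places: H6 is on the side of O9 in the starting form, C4 in the final form. A neural network potential named OrbMol v2 gave geometries and energies.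

The forecaster saw the start as the less favoured amide geometry, with the aryl ring pushed against C1 and forced to twist. The end looked like the usual arrangement, where the ring could lie nearly flat with the amide and a ring hydrogen beside C4 could touch O9. H6 also seemed to gain there, keeping its contact with O5 and reaching O8 as well in a forked hydrogen bond that the start could not form, and the forecaster therefore ran the motion downhill, by more than a plain anilide would give. For the climb, the forecaster reasoned that amide resonance was lost at the transition state, yet the aryl group already competed for the nitrogen lone pair, which left less to lose than in an alkyl amide. The gas phase also seemed to favour the less polar twisted form, and the strain of the start was partly relieved on twisting, which pointed to a moderate barrier. At the saddle, the forecaster pictured nitrogen pyramidalising and the partial double bond vanishing, which stretched C2-N6 towards a single bond between an acyl carbon and an amine nitrogen.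

The energies come first. Gas-phase electronic energy is meant, measured from the starting minimum. The computation returns a 16.0 kcal/mol barrier. The path started from one initial conformer. The forecast of 13.0 kcal/mol for the barrier turned out 3.0 kcal/mol too low. The same profile gives a barrier of 20.6 kcal/mol for the way back. The end lies 4.6 kcal/mol below the start. On end minus start the forecaster named -6.5 kcal/mol, which is 1.9 kcal/mol too low.

The axis itself comes next. C2-N6 reads 1.44 Å at the top of the barrier, against 1.36 Å in the starting form and 1.35 Å in the final form. For the axis at the transition state the guess was 1.43 Å, 0.01 Å too short. At the top of the barrier the angle sum at N6 comes to about 340°; it is 357° in the starting form and 360° in the final form. The neighbouring bonds at C2 follow. C2-O9 runs from 1.22 Å in the starting form to 1.20 Å at the top of the barrier and to 1.22 Å in the final form. C2-C1 comes to 1.52 Å at the top of the barrier, against 1.52 Å in the starting form and 1.53 Å in the final form.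

The torsions then trace the turn. The torsion O9-C2-N6-H6 passes from about 0° through 69° at the top of the barrier to about 180°. In the starting form the torsion angle O9-C2-N6-C4 is about 160°, at the top of the barrier -60°, in the final form about 0°. At the top of the barrier H6 and C4 straddle the carbonyl plane and lean toward O9. Just one of the two ways over the top was followed.

Two oxygens are worth tracking against H6, namely O5 on the methoxy group and O8 in the five-membered ring. At the top of the barrier H6···O5 is 2.1 Å; it is 3.3 Å in the starting form and 2.1 Å in the final form. The guess that H6 already had this contact at the start did not hold for the conformer computed. In the starting form the contact H6···O8 is 3.8 Å, at the top of the barrier 3.7 Å, in the final form 2.1 Å.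

Two further axes join the motion. C4-N6 turns as well on the way. The departure from flat about C4-N6 reads about 35° at the top of the barrier, against about 55° in the starting form and about 5° in the final form. C2-C1 turns as well on the way. The potential was fitted to ωB97M-V/def2-TZVPD.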